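Ethyl member: `CC/[C:3](=[N:2]\C)[O:6][c:9]1ccccc1>>CC[C:3]([N:2](C)[c:9]1ccccc1)=[O:6]`. Phenyl member: `C/[N:2]=[C:3](\c1ccccc1)[O:6][c:9]1ccccc1>>C[N:2]([C:3](c1ccccc1)=[O:6])[c:9]1ccccc1`. Read from left to right, both reactions drawn here are of one class: each is a Chapman rearrangement.

What stays the same in both: the reacting core. Each reactant is an aryl imidate, with C3 double-bonded to N2 and single-bonded to O6, a methyl group on N2, and a phenyl ring joined to O6 through its ring carbon C9. In the ethyl member and the phenyl member alike, that ring migrates from oxygen to nitrogen: C9-N2 forms and C9-O6 breaks. The ring stays whole and is attached through C9 at both ends of the reaction. In the same step, O6-C3 rises to a double bond and C3-N2 drops to a single bond. The methyl group stays on N2.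

The one group that is changed sits on C3: an ethyl group in the ethyl member, a phenyl ring in the phenyl member. C3 is an end of neither the bond that forms nor the bond that breaks, but it stands directly next to O6 and N2, the two atoms between which the ring migrates. The varied group stays on C3 throughout. The phenyl member carries two phenyl rings, one on C3 and one on O6, and the one on O6 is the ring that migrates.

The products are tertiary amides: N2 carries the methyl group, the migrated phenyl ring and C3, and C3 is now the carbonyl carbon, with O6 as its oxygen. The ethyl member ends as a propanamide, the phenyl member as a benzamide.

The two barriers have one kind of zero: the reactant at its lowest located minimum; the barriers are told in electronic energy, all of them at B3LYP-D3(BJ)/def2-SVP; no lower barrier is named where the two lie within 1.0 kcal/mol; each structure is the one optimised in the gas phase, and the solvent model is laid on it by a single point.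

For the ethyl member the barrier in the gas phase is 40.5 kcal/mol, for the phenyl member it is 39.3 kcal/mol; the gap is 1.2 kcal/mol, and the lower barrier is the phenyl member's.

In a conductor-like polarizable continuum model of toluene the barrier is 39.3 kcal/mol for the ethyl member and 38.6 kcal/mol for the phenyl member: the two lie 0.7 kcal/mol apart, too close to call.

From the gas phase to the conductor-like model of toluene the ethyl member's barrier moves by -1.2 kcal/mol and the phenyl member's by -0.7 kcal/mol; the gap between the two, counted as the phenyl member's barrier less the ethyl member's, changes from -1.2 kcal/mol to -0.7 kcal/mol, by 0.5 kcal/mol.

Across 178 counted pairs of 132 reactions in this class, by size, the median move is 1.1 kcal/mol for a barrier and 0.4 kcal/mol for a gap, and eight gaps of ten move by 0.8 kcal/mol or less; the order that is called in the gas phase, in 99 pairs, stands in the conductor-like model of toluene in 85, is turned round in none and is too close to call in 14; this pair is one of those counted.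

Turning to a further pair of the class, the estimate of the gap in the conductor-like model of toluene is the gap in the gas phase, to within 0.8 kcal/mol in eight cases of ten; against a gap's 0.4 kcal/mol, a barrier's own median move is 1.1 kcal/mol: twice as much or more; these numbers are on the change of medium alone, not on how true the continuum model is.

The gap of this pair moves by 0.5 kcal/mol, which lies within the 0.8 kcal/mol of eight in ten; and the order that is called in the gas phase cannot be called in the conductor-like model of toluene.

How often such an estimate holds was counted on some computed cases of the class; for further cases it may hold less often.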